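As drawn, `C[C:7]1=[CH:5][S:2][C@H:1]1OC(F)(F)F>>C/[C:7]([CH:5]=[S:2])=[CH:1]\OC(F)(F)F` places a hydrogen and a trifluoromethoxy group on C1, a methyl group on C7 and a hydrogen on C5, while S2 carries no substituent. As drawn, from left to right, this step is a four-electron ring opening of a 2H-thiete. The left-hand molecule is a ring of four atoms, with S2, C1, C7 and C5 in that order and a double bond between C5 and C7. C1 is its stereocentre, and the ring sulfur and the oxygen of the trifluoromethoxy group are both bonded to this carbon. The right-hand molecule is an open chain: a thioaldehyde whose carbon, C5, is joined to C7, which carries the methyl group and is doubly bonded to C1. C1 is now an alkene carbon bearing a hydrogen and the trifluoromethoxy group. On the product side, S2-C1 is gone. S2-C5 rises to a double bond, C7-C1 rises to a double bond, and C5-C7 drops to a single bond. No pair of atoms is newly joined. The stereocentre at C1 disappears, and the new double bond is drawn with the trifluoromethoxy group on the same side as the methyl group, opposite C5. All energies are electronic energies in the gas phase; one set of geometries, optimised at B3LYP-D3(BJ)/def2-SVP, serves both levels; by reaction energy is meant the difference between the reactant and the product, each at its lowest located minimum. The reaction energy of this step is -7.3 kcal/mol at M06-2X/def2-TZVP, -5.3 kcal/mol at ωB97M-V/def2-TZVP; that is a shift of +2.0 kcal/mol. Among the 106 steps counted for this class, the same change of level shifts the reaction energy by +1.4 kcal/mol in the median, by +0.6 kcal/mol to +2.1 kcal/mol in eight of ten; this step is among those counted and lies inside that span. For a further step of this class, the estimate of the reaction energy at ωB97M-V/def2-TZVP is the value at M06-2X/def2-TZVP plus 1.4 kcal/mol, give or take 0.8 kcal/mol (how far that span reaches from its median); that margin is on the change of level alone; a margin of more than half the median (0.8 kcal/mol on 1.4 kcal/mol) leaves the sign of the shift settled in eight cases of ten and its size open between +0.6 kcal/mol and +2.1 kcal/mol: what carries over is which way, not how far. For this step the rule yields -7.3 kcal/mol plus 1.4 kcal/mol, that is -5.9 kcal/mol; at ωB97M-V/def2-TZVP the calculation gives -5.3 kcal/mol; the two values lie 0.6 kcal/mol apart, inside the margin; if the 1.4 kcal/mol is left out, the gap comes to 2.0 kcal/mol.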